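What strikes the forecaster first, and us with it, is a single chain that carries both reacting parts: `O=C[C:1](COC/[CH:6]=[CH:5]/[CH:2]=[CH2:3])=[CH2:4]>>O=C[C@@:1]12COC[C@@H:6]1[CH:5]=[CH:2][CH2:3][CH2:4]2`. The step drawn here, read from left to right, is an intramolecular Diels-Alder reaction. Let us read the labels slowly. The diene runs C6, C5, C2, C3, at the open end of the chain. The dienophile is the alkene C1 and C4, and C1 also carries the aldehyde group. A tether of three atoms, carbon, oxygen, carbon, joins C1 to C6. Two new bonds form, C3-C4 and C6-C1. The product has a six-membered carbocycle fused to a five-membered ring that holds the oxygen. The transition state we follow is cis, and s-cis at the carbonyl group.

Now we stand where the forecaster stood, with nothing but these drawings on the board. The forecaster reasoned that the aldehyde group should activate the dienophile. The forecaster judged the diene to be bare. It expected C1 to become a quaternary centre, and it expected that to slow the approach at that end. The short ether tether should make closure of the five-membered ring comfortable. The forecaster reasoned that an intramolecular step should pay much less entropy than a bimolecular cycloaddition. A barrier was then guessed by setting the activated dienophile against the unactivated diene.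

Next come the two forming bonds, which the forecaster expected to be unequal. It reasoned that the carbonyl group on C1 should polarise the dienophile, and that bonding should develop sooner at the methylene carbon C4. It expected the bond to C1 to trail, since C1 would carry the aldehyde group and the tether and would become quaternary. C3-C4 should be the shorter forming bond, and C6-C1 should be the longer one. The forecaster judged both to be beyond full bonds yet within bonding reach. It concluded that the transition state would be central.

We turn now to the calculation, and we begin with the energy. For everything on our board, unless something else is named, an energy here is a free energy (harmonic, 1 atm) at ωB97M-V/def2-TZVP on geometries from B3LYP-D3(BJ)/def2-SVP in the gas phase and a barrier is counted from the minimum at the reactant end of the path. How high is the climb? With the saddle point and the minima on both sides kept as optimised at B3LYP-D3(BJ)/def2-SVP, the barrier in free energy (harmonic, 1 atm) above the minimum at the reactant end of the path in the gas phase comes to 16.3 kcal/mol at B3LYP-D3(BJ)/def2-SVP, 19.8 kcal/mol at M06-2X/6-311+G(d,p), 18.4 kcal/mol at M06-2X/6-31G(d), 20.8 kcal/mol at ωB97X-D/def2-SVP and 21.4 kcal/mol at ωB97M-V/def2-TZVP. The blind forecast of 27.0 kcal/mol for the barrier in free energy (harmonic, 1 atm) above the minimum at the reactant end of the path at ωB97M-V/def2-TZVP//B3LYP-D3(BJ)/def2-SVP in the gas phase was 5.6 kcal/mol too high. Beyond the saddle point the path runs on to the product, with a reaction energy that comes to -36.5 kcal/mol in free energy (harmonic, 1 atm) between the minima at the two ends of the path at ωB97M-V/def2-TZVP//B3LYP-D3(BJ)/def2-SVP in the gas phase. What does a continuum medium do to the climb? At B3LYP-D3(BJ)/def2-SVP, in electronic energy, the SMD (solvation model based on density) continuum model of acetonitrile in place of the gas phase moves the barrier, counted from the reactant at its lowest located minimum, by 0.1 kcal/mol: the two values count as about the same. For the second medium on our board, at B3LYP-D3(BJ)/def2-SVP, in electronic energy, the SMD (solvation model based on density) continuum model of toluene in place of the gas phase moves the barrier, counted from the reactant at its lowest located minimum, by 0.1 kcal/mol: the two values count as about the same.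

Let us look at the saddle point itself, which carries a single imaginary frequency of 404i cm-1. At the methylene end the optimised structure has a C3-C4 distance of 2.13 Å at the transition state. The forecast of 2.18 Å for C3-C4 was 0.05 Å too long, which counts as a hit. At the other end of the diene the same structure has a C6-C1 distance of 2.45 Å. The forecast of 2.48 Å for C6-C1 was 0.03 Å too long, which counts as a hit. At the other end of the path stand a C3-C4 distance of 1.53 Å at the product end of the path and a C6-C1 distance of 1.55 Å.

What kind of path joins these two ends? The path runs in one stage. Next we need a scale for the bonds, and by bond order is meant the Wiberg bond order in the IAO basis, by charge the IAO charge, at B3LYP-D3(BJ)/def2-SVP. The two forming bonds show a C3-C4 bond order of 0.42 at the transition state and a C6-C1 bond order of 0.22. Along the diene the calculation has a C3-C2 bond order of 1.48, a C2-C5 bond order of 1.35 and a C5-C6 bond order of 1.55. The dienophile shows a C4-C1 bond order of 1.45. Along the reaction coordinate, C3-C4 makes up 73% of the stretching of the two forming bonds in the imaginary mode, and C6-C1 makes up 27% of the stretching of the two forming bonds in the imaginary mode. Measured against the whole path, C3-C4 stands at 41% of its change in bond order at the transition state, and C6-C1 stands at 22% of its change in bond order. On average the two forming bonds stand at 32% of their change in bond order. The blind forecast that the transition state would be central does not hold: the transition state is early.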